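Read the drawing first: `FC(F)(F)c1cccc([C:3]#[N+:6][O-:2])c1.FC(F)(F)[C:1]#[CH:8]>>FC(F)(F)c1cccc(-[c:3]2[n:6][o:2][c:1](C(F)(F)F)[cH:8]2)c1`. The aryl nitrile oxide `[O-:2][N+:6]#[C:3]c1cccc(C(F)(F)F)c1` is the same in both cases, and its ring carries a trifluoromethyl group in the meta position. The alkyne is what changes: `[CH:8]#[C:1]C(F)(F)F` in the trifluoromethyl member, `[CH:8]#[C:1]C` in the methyl member. In both, the varied group sits directly on C1, an atom that gains a bond, while C8 at the other alkyne end carries a hydrogen. C3-C8 forms and O2-C1 forms, and the product has a new five-membered ring.

The forecaster reasoned that the filled orbital of the alkyne and the empty orbital of the dipole would govern this addition. It reasoned that a methyl group on C1 would help that interaction by donating a little. The forecaster expected a trifluoromethyl group to make the alkyne a poorer donor and to leave C1 less willing to accept a bond from oxygen. The forecaster concluded that the methyl member would have the lower barrier, and it guessed a figure for the gap.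

Unless something else is named, barriers are counted from the separated molecules and given in electronic energy, in the gas phase, at ωB97M-V/def2-TZVP//B3LYP-D3(BJ)/def2-SVP. The blind forecast that the methyl member would have the lower barrier does not hold: the barrier in electronic energy above the separated molecules at ωB97M-V/def2-TZVP//B3LYP-D3(BJ)/def2-SVP in the gas phase for the methyl member, 14.5 kcal/mol, is higher than that for the trifluoromethyl member, 12.8 kcal/mol. On the size of the gap, the blind forecast of 2.5 kcal/mol for the gap by which the methyl member would lie below the other, both barriers taken in electronic energy above the separated molecules at ωB97M-V/def2-TZVP//B3LYP-D3(BJ)/def2-SVP in the gas phase, came out 4.2 kcal/mol too large. In the calculation, the barrier in electronic energy above the separated molecules at ωB97M-V/def2-TZVP//B3LYP-D3(BJ)/def2-SVP in the gas phase of the methyl member lies 1.7 kcal/mol above that of the trifluoromethyl member. For comparison, the barrier in electronic energy above the separated molecules at B3LYP-D3(BJ)/def2-SVP in the gas phase for the trifluoromethyl member, 9.1 kcal/mol, is lower than that for the methyl member, 10.2 kcal/mol.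

Next comes the saddle point of each member, taken one bond at a time. The charges are IAO charges and the bond orders are of Wiberg's kind, in the IAO basis, at B3LYP-D3(BJ)/def2-SVP. The transition state is early in both members. The varied group sits on C1. The bond to look at then is O2-C1. O2-C1 at the transition state of the trifluoromethyl member, 2.30 Å, is shorter than that bond at the transition state of the methyl member, 2.42 Å. Across the alkyne, the other new bond is C3-C8, and the charge on C3 belongs with it. The two members are about the same in the C3-C8 distance and the charge on C3, all at the transition state. Looking past the saddle point to the finished ring, the reaction energy in electronic energy between the separate, relaxed molecules of the two sides at ωB97M-V/def2-TZVP//B3LYP-D3(BJ)/def2-SVP in the gas phase for the trifluoromethyl member, -87.3 kcal/mol, and that for the methyl member, -86.7 kcal/mol, are about the same.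

Now the charges on the atoms that the new bonds join. At the oxygen end of the dipole, the charge on O2 at the transition state of the trifluoromethyl member, -0.28 e, is more positive than that at the transition state of the methyl member, -0.32 e. Turning to the carbon that holds the varied group, the charge on C1 at the transition state of the methyl member, 0.03 e, is more positive than that at the transition state of the trifluoromethyl member, -0.06 e. At the terminal alkyne carbon, the charge on C8 at the transition state of the trifluoromethyl member, -0.19 e, is more positive than that at the transition state of the methyl member, -0.26 e.

Does the charge on C8 go along with the barrier here?

In this pair the lower barrier in electronic energy above the separated molecules at ωB97M-V/def2-TZVP//B3LYP-D3(BJ)/def2-SVP in the gas phase goes with the less negative charge on C8 at the transition state.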